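`C[C:5](C)=[CH2:6].N=[C:4]=[O:9]`

Which bonds between C4, C5, C6 and O9 have to be made, which have to drop to single bonds in `C[C:5](C)=[CH2:6].N=[C:4]=[O:9]>>[H]/N=[C:4]1/[O:9][C:5](C)(C)[CH2:6]1`, and how high is the barrier of this step? In this step, as in every member of its class, a carbon-carbon bond forms, a carbon-oxygen bond forms, a carbon-carbon double bond becomes a single bond and a carbon-oxygen double bond becomes a single bond; the members are steps that start from two molecules, all from a public data set and recomputed here. In the steps of one class the same bonds change and the same ones share an atom; the members have at most 10 non-hydrogen atoms.

The answer starts with the two molecules. The first is an alkene with two different ends as drawn. C5 carries two methyl groups and no hydrogen, and it is double-bonded to C6, a methylene end with two hydrogens. The second is isocyanic acid, a chain of three heavy atoms. C4 stands in the middle of that chain and carries no hydrogen; it is double-bonded on one side to O9, which has no other neighbour, and on the other side to a nitrogen that bears one hydrogen.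

C6-C4 forms between the methylene end of the alkene and the central carbon of the chain. C5-O9 forms between the carbon with the two methyl groups and the oxygen. C5-C6 drops to a single bond, and C4-O9 drops to a single bond. At the saddle point the reacting atoms C4, C5, C6 and O9 form a ring of four atoms.

The product is an oxetane, a four-membered ring with O9 as its one oxygen. C4 now bears the imine nitrogen outside the ring, and O9 now links C4 to C5.

One level throughout, B3LYP-D3(BJ)/def2-SVP, geometries and harmonic frequencies included; 298.15 K, ideal gases at 1 atm each; in this class two molecules meet at the saddle point; each barrier is taken from the separated molecules. A Gibbs free energy of activation adds to the electronic barrier the changes in zero-point energy, thermal enthalpy and, times minus the temperature, entropy. This step's barrier is 43.0 kcal/mol in electronic energy and 54.9 kcal/mol in free energy: a correction of +11.9 kcal/mol. At the saddle point the two partners travel and tumble as one body; the free motion that is lost shows in the entropy term, +11.6 kcal/mol by itself. Four in five of 181 counted steps of the class show a correction from +12.1 kcal/mol to +15.3 kcal/mol, median +13.7 kcal/mol; this step's correction lies under that range. An estimate for a further step of the class: its electronic barrier and 13.7 kcal/mol on top, give or take 1.6 kcal/mol; at least four counted steps in five bear that out. The rule's answer for this step is 56.7 kcal/mol, the calculated barrier 54.9 kcal/mol; they part by 1.8 kcal/mol: outside the margin.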